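`Fc1c(F)c(F)c([C:7]#[N+:3][CH-:5][C:10]2=[C:4]([CH3:9])CCC2)c(F)c1F>>Fc1c(F)c(F)c(/[CH:7]=[N:3]/[CH:5]=[C:10]2/CCC[C:4]2=[CH2:9])c(F)c1F`

`CCC[C:7]#[N+:3][CH-:5][C:10]1=[C:4]([CH3:9])CCC1>>CCC/[CH:7]=[N:3]/[CH:5]=[C:10]1/CCC[C:4]1=[CH2:9]`

The two reactions drawn here belong to one class: read from left to right, each is a [1,6] shift of hydrogen from a methyl group, cis to the dipole on the far carbon of the vinyl group, to the nitrile carbon of a C-vinyl nitrile ylide, giving a 2-azatriene.

Same in both reactions: a five-membered carbon ring with one double bond in it, and a nitrile ylide hanging off that ring. Reading along the chain from the methyl end, C9 is the methyl carbon and sits on the ring atom C4. C4 is double-bonded to the ring atom C10, and C10 carries C5, the ylide carbon drawn with the negative charge. C5 is bonded to N3, drawn with the positive charge, and N3 is triple-bonded to C7, the nitrile carbon.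

The bond changes are also common to both. H9-C9 breaks and H9-C7 forms, which carries one hydrogen from the methyl carbon to the nitrile carbon. Along the chain, C9-C4 rises to a double bond, C4-C10 drops to a single bond and C10-C5 rises to a double bond. The triple bond between the nitrile carbon and the nitrogen is drawn double in the product.

The one thing that differs is the group on C7, an atom that gains a bond in this step. In the pentafluorophenyl member that group is a benzene ring carrying five fluorine atoms; in the propyl member it is an unbranched three-carbon chain.

Each product is neutral and has a methylene end on the ring at C4, an exocyclic double bond from C10 to C5, and C7 double-bonded to N3, carrying H9 and the group.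

The two barriers have the same kind of zero: the reactant at its lowest located minimum; at 1.0 kcal/mol or less a gap counts as too close to call; both kinds of energy are computed on one set of geometries, optimised at B3LYP-D3(BJ)/def2-SVP, with the harmonic frequencies from there; the barriers are given at B3LYP-D3(BJ)/def2-SVP, in the gas phase, all of them; a free energy here means 298.15 K and an ideal gas at 1 atm for every molecule.

In electronic energy the barrier is 15.2 kcal/mol for the pentafluorophenyl member and 14.1 kcal/mol for the propyl member; the gap is 1.1 kcal/mol, and the lower barrier is the propyl member's.

The pentafluorophenyl member comes to a barrier of 14.3 kcal/mol in free energy, the propyl member to one of 14.0 kcal/mol, a gap of 0.3 kcal/mol: too close to call.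

Between electronic energy and free energy the two barriers move by -0.9 kcal/mol (the pentafluorophenyl member) and -0.1 kcal/mol (the propyl member); with its sign, as the propyl member's barrier less the pentafluorophenyl member's, the gap reads -1.1 kcal/mol and then -0.3 kcal/mol: a move of 0.8 kcal/mol.

With 123 pairs of 113 reactions of this class counted, barriers move by 0.7 kcal/mol in the median, gaps by 0.3 kcal/mol, each taken without its sign; in eight of ten pairs the gap moves by 0.8 kcal/mol at most; the order that is called in electronic energy, in 40 pairs, stands in free energy in 30, is turned round in none and is too close to call in 10; this pair is among those counted.

Turning to a further pair of the class, the estimate of the gap in free energy is the gap in electronic energy, to within 0.8 kcal/mol in eight cases of ten; a barrier by itself moves by 0.7 kcal/mol in the median, at least twice as far as a gap (0.3 kcal/mol); none of these numbers says how accurate the harmonic treatment is.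

This pair's gap moves by 0.8 kcal/mol, within the allowance of 0.8 kcal/mol; the order of the two is called in electronic energy and too close to call in free energy.

How often such an estimate holds was counted on some computed cases of the class; for further cases it may hold less often.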